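Look at the two molecules as drawn before you think about any arrow. The dipole is `[CH:3]#[N+:9][O-:2]`: three atoms in a row, with C3 carrying a single hydrogen, N9 in the middle with a formal positive charge, and O2 at the end with a formal negative charge. The alkene is `CC(C)(C)/[CH:7]=[CH:1]/[N+](=O)[O-]`. Its double bond joins C7 and C1. C7 carries the tert-butyl group and C1 carries the nitro group, and the two groups are drawn trans across the double bond.

Where is the fork? The dipole has two different ends and the alkene has two different ends, so there are two ways to close a ring. On the nitro-bearing carbon at oxygen path, C3-C7 forms and O2-C1 forms, which gives `CC(C)(C)[C@@H:7]1[CH:3]=[N:9][O:2][C@H:1]1[N+](=O)[O-]`. On the nitro-bearing carbon at carbon path, C3-C1 forms and O2-C7 forms, which gives `CC(C)(C)[C@@H]1ON=C[C@H]1[N+](=O)[O-]`. Either product is a five-membered ring, and either way the carbon-carbon double bond of the alkene is drawn as a single bond at the end, and the C3-N9 triple bond of the dipole as a double bond.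

What would you say with only these drawings in front of you? The forecaster reasoned that the nitro group would pull electron density out of the double bond and leave C7 as the site that takes electrons best. It thought that the filled frontier orbital of the dipole would sit mainly on O2. Pairing these two sites should put O2 on C7 and C3 on C1. The forecaster argued that the size of the tert-butyl group would point the same way, with the slim oxygen end expected to approach C7 with less trouble than the carbon end. In the forecaster's view, O2 landing on C1 would also suffer repulsion between its lone pairs and the nitro oxygens. The forecaster expected that the nitro-bearing carbon at carbon path would have the lower barrier, and it expected the gap to be real without being enormous.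

Now follow each path to its saddle point; in both, the reacting atoms form a ring of five atoms. A word on terms: by bond order is meant the Wiberg bond order in the IAO basis, at B3LYP-D3(BJ)/def2-SVP. The optimised structure has lengths of 2.13 Å for C3-C7 and 2.35 Å for O2-C1 at the transition state of the nitro-bearing carbon at oxygen path. How far have these two bonds come? C3-C7 stands at 35% of its change in bond order, and O2-C1 stands at 20% of its change in bond order.

Turn to the other orientation. Here the saddle point shows lengths of 2.20 Å for C3-C1 and 2.30 Å for O2-C7 at the transition state of the nitro-bearing carbon at carbon path. In the calculation, C3-C1 stands at 29% of its change in bond order, and O2-C7 stands at 26% of its change in bond order. As for the sequence, C3-C1 and O2-C7 are about equally far along at the transition state of the nitro-bearing carbon at carbon path. On the position along the path, the transition state is early in both paths.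

You now need energies, and a convention for them: unless something else is named, an energy here is an electronic energy at ωB97M-V/def2-TZVP on geometries from B3LYP-D3(BJ)/def2-SVP in the gas phase, and a barrier is counted from the separated molecules. Which barrier is which? The blind forecast that the nitro-bearing carbon at carbon path would have the lower barrier holds: the barrier in electronic energy above the separated molecules at ωB97M-V/def2-TZVP//B3LYP-D3(BJ)/def2-SVP in the gas phase on the nitro-bearing carbon at carbon path, 12.9 kcal/mol, is lower than that on the nitro-bearing carbon at oxygen path, 15.0 kcal/mol. Between the two, the barrier in electronic energy above the separated molecules at ωB97M-V/def2-TZVP//B3LYP-D3(BJ)/def2-SVP in the gas phase of the nitro-bearing carbon at carbon path lies 2.1 kcal/mol below that of the nitro-bearing carbon at oxygen path. The size of that difference: the blind forecast of 2.5 kcal/mol for the gap by which the nitro-bearing carbon at carbon path would lie below the other, both barriers taken in electronic energy above the separated molecules at ωB97M-V/def2-TZVP//B3LYP-D3(BJ)/def2-SVP in the gas phase, came out 0.4 kcal/mol too large, which counts as a hit. The computed verdict is that the nitro-bearing carbon at carbon path is favoured over the nitro-bearing carbon at oxygen path, of the paths computed.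

Do the products tell the two paths apart? For the ring closures as a whole, the reaction energy in electronic energy between the separate, relaxed molecules of the two sides at ωB97M-V/def2-TZVP//B3LYP-D3(BJ)/def2-SVP in the gas phase on the nitro-bearing carbon at oxygen path, -49.1 kcal/mol, and that on the nitro-bearing carbon at carbon path, -48.2 kcal/mol, are about the same. And what do you find at the level of the geometries themselves? There, the barrier in electronic energy above the separated molecules at B3LYP-D3(BJ)/def2-SVP in the gas phase on the nitro-bearing carbon at oxygen path, 10.3 kcal/mol, is higher than that on the nitro-bearing carbon at carbon path, 8.6 kcal/mol.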